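Both paths start from the same two molecules, the diene `[CH2:3]=[CH:1][CH:2]=[CH2:7]` and the aromatic aldehyde `N#Cc1cccc([CH:9]=[O:5])c1`, and both make the same two new bonds. In the diene, the four carbons run in the chain C3, C1, C2, C7, with double bonds at each end of it. In the aldehyde, C9 carries the doubly bonded oxygen O5, and the aldehyde group and the cyano group stand on the benzene ring with one ring carbon between them. The cyano group and the benzene ring stay as drawn on both sides of the reaction.

The exo path is drawn as `[CH2:3]=[CH:1][CH:2]=[CH2:7].N#Cc1cccc([CH:9]=[O:5])c1>>N#Cc1cccc([C@@H:9]2[CH2:3][CH:1]=[CH:2][CH2:7][O:5]2)c1`, and the endo path as `[CH2:3]=[CH:1][CH:2]=[CH2:7].N#Cc1cccc([CH:9]=[O:5])c1>>N#Cc1cccc([C@H:9]2[CH2:3][CH:1]=[CH:2][CH2:7][O:5]2)c1`. In each, C3-C9 forms between one methylene end of the diene and the aldehyde carbon, and C7-O5 forms between the other methylene end and the aldehyde oxygen. The drawn changes in the rest of the framework are also shared: C1-C2 rises to a double bond, while C3-C1, C2-C7 and C9-O5 each drop to a single bond. The result is a six-membered ring of five carbons and one oxygen, with the aryl group on C9.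

The bonds therefore give no way of telling the paths apart. They differ by name, endo and exo, and the drawn products `N#Cc1cccc([C@H:9]2[CH2:3][CH:1]=[CH:2][CH2:7][O:5]2)c1` and `N#Cc1cccc([C@@H:9]2[CH2:3][CH:1]=[CH:2][CH2:7][O:5]2)c1` differ in the configuration at C9. Three questions remain open. What do the two transition states look like? How high is each barrier from the shared starting point? And where do the two saddle points differ?

At both transition states, the reacting atoms form a ring of six atoms. The optimised endo structure has lengths of 2.09 Å for C3-C9 and 1.97 Å for C7-O5 at the endo transition state. Its exo counterpart has lengths of 2.12 Å for C3-C9 and 1.96 Å for C7-O5 at the exo transition state.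

The energies can now be brought in, and the level is ωB97M-V/def2-TZVP//B3LYP-D3(BJ)/def2-SVP in the gas phase, the energies are given in electronic energy and a barrier is counted from the separated molecules, unless something else is named. For the two barriers, going from the endo path to the exo path raises the barrier in electronic energy above the separated molecules at ωB97M-V/def2-TZVP//B3LYP-D3(BJ)/def2-SVP in the gas phase by 1.6 kcal/mol, from 24.3 kcal/mol to 25.9 kcal/mol. On this comparison, the endo path is favoured over the exo path, of the paths computed. For the overall step, the reaction energy in electronic energy between the separate, relaxed molecules of the two sides at ωB97M-V/def2-TZVP//B3LYP-D3(BJ)/def2-SVP in the gas phase on the endo path, -25.6 kcal/mol, and that on the exo path, -25.6 kcal/mol, are about the same.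

What, then, sets the two saddle points apart? Before that question is taken up, one convention is needed: bond orders are Wiberg bond orders in the IAO basis, at B3LYP-D3(BJ)/def2-SVP. Across the geometric and bond-order measures, the two paths are about the same in the C7-O5 distance, the share of its change in bond order that C3-C9 has made and the share of its change in bond order that C7-O5 has made, all at the transition state. The remaining distance deserves its own look, with the endo structure showing C3-C9 measuring 2.09 Å at the endo transition state and the exo structure showing C3-C9 measuring 2.12 Å at the exo transition state.

How do the two new bonds compare within each structure? In the first case, at the endo transition state, C3-C9 and C7-O5 are about equally far along. In the second, at the exo transition state, C3-C9 and C7-O5 are about equally far along. As for the position along the reaction coordinate, the transition state is central in both paths. For the level used to optimise the geometries, the barrier in electronic energy above the separated molecules at B3LYP-D3(BJ)/def2-SVP in the gas phase on the exo path, 20.7 kcal/mol, is higher than that on the endo path, 19.2 kcal/mol.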